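A nitrogen substituent on one ring carbon and a methyl group on another are the groups at the reacting atoms in `CC(=O)N(C)[C:2]1=[CH:3][C@@H:9](C)[O:6]1>>CC(=O)N(C)[C:2](/[CH:3]=[CH:9]/C)=[O:6]`. The step drawn here, read from left to right, is a four-electron ring opening of a 2H-oxete. In the reactant the four-membered ring consists of O6, C2, C3 and C9. O6 is bonded to C2 and to C9, and the ring's double bond joins C2 and C3. The substituent on C2 outside the ring is an amide nitrogen, which also bears a methyl group and an acetyl group. C3 bears one hydrogen outside the ring. C9 is the one saturated ring carbon and the stereocentre of the reactant, with one hydrogen and one methyl group as its substituents. The acetyl group, the nitrogen and the methyl groups keep their bonds as drawn on both sides of the reaction, and the changes are confined to the ring bonds. O6-C9 breaks, and the ring opens there. O6-C2 rises to a double bond. C2-C3 drops to a single bond. C3-C9 rises to a double bond. The product `C/[CH:9]=[CH:3]/[C:2](=[O:6])N(C)C(C)=O` is open-chain, and its new features are two double bonds. C2 is now a carbonyl carbon bearing O6, the nitrogen and C3, which gives the nitrogen two acyl groups and makes the product an imide. C3 and C9 now form an alkene with one hydrogen on each carbon, and the drawn alkene is trans, with the methyl group on C9 and the carbonyl carbon C2 on opposite sides. Geometries from B3LYP-D3(BJ)/def2-SVP; on them electronic energies in the gas phase, barriers from the reactant at its lowest located minimum. This step's barrier is 24.2 kcal/mol at M06-2X/def2-TZVP and 21.3 kcal/mol at ωB97M-V/def2-TZVP: it moves by -2.9 kcal/mol. For that change the class's median is -2.7 kcal/mol over 206 steps computed alike; eight of ten lie between -3.1 kcal/mol and -2.3 kcal/mol; this step lies inside that span. In eight of ten or more of these steps the class's median, added to the barrier at M06-2X/def2-TZVP, gave the barrier at ωB97M-V/def2-TZVP to within 0.4 kcal/mol: on a next step of the class computed alike allow for that much. On this step itself 24.2 kcal/mol with the median added gives 21.5 kcal/mol, 0.2 kcal/mol from the 21.3 kcal/mol at ωB97M-V/def2-TZVP: within that allowance.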